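`CC[N:5]1[C@H](C)[CH2:8]1`

N5-H8 has to form and C8-H8 has to break in the reaction `CC[N:5]1[C@H](C)[CH2:8]1>>CC[NH+:5]1[C@H](C)[CH-:8]1`. In this step, as in every member of its class, a hydrogen-nitrogen bond forms and a carbon-hydrogen bond breaks; the members are steps that start from one molecule, all from two public data sets and recomputed here. Of a structure only the changing bonds, and which of them have an atom in common, decide on membership; 9 non-hydrogen atoms is the largest member's size. The reactant, `CC[N:5]1[CH2:8][C@H]1C`, is a neutral aziridine, a three-membered ring of one nitrogen and two carbon atoms. N5 is the ring nitrogen, and it bears an ethyl group and no hydrogen. C8 is a ring methylene carbon joined directly to N5, and H8 is one of its two hydrogens. The third ring atom, a stereocentre, is bonded to both N5 and C8 and bears a methyl group and one hydrogen. The product, `CC[NH+:5]1[CH-:8][C@H]1C`, has one new bond, N5-H8, which places H8 on the ring nitrogen next to C8. N5 now bears the former H8 and a formal positive charge. C8 now bears one hydrogen and a formal negative charge. The two formal charges stand on adjacent ring atoms, and the molecule as a whole is neutral. In this class one molecule passes through the saddle point; its barriers here are measured from the minimum at the reactant end of the path, at B3LYP-D3(BJ)/def2-SVP, gas phase, on that level's own geometries and harmonic frequencies. The zero-point energy is the vibrational energy left at absolute zero; the saddle point's share less the starting point's is added to the electronic barrier. -3.3 kcal/mol: that is the correction of this step, whose barrier is 67.5 kcal/mol in electronic energy and 64.2 kcal/mol with zero-point energy. Counted over 197 of the class's steps, the correction has a median of -3.7 kcal/mol; the middle four fifths reach from -4.3 kcal/mol to -3.2 kcal/mol; the step told here lies inside that range. The rule to carry over: electronic barrier less 3.7 kcal/mol gives the barrier with zero-point energy, within 0.6 kcal/mol for at least four in five counted steps. For this step the median correction gives 63.8 kcal/mol, the computed barrier 64.2 kcal/mol: a gap of 0.4 kcal/mol, inside the margin.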